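What the forecaster could see was the drawing of the step, the bonds that form in it, the level and the medium; what it could not see was any number from the calculation. The step as drawn runs as follows: `C[C:6](=[O:4])[C:9](C(F)F)=[C:8]=[O:2].[CH2:10]=[O:3]>>C[C:6]1=[C:9](C(F)F)[C:8](=[O:2])[O:3][CH2:10][O:4]1`.

The step drawn here, read from left to right, is a [4+2] cycloaddition of an alpha-oxoketene with a carbonyl compound to a 1,3-dioxin-4-one.

Partner A is `C[C:6](=[O:4])[C:9](=[C:8]=[O:2])C(F)F`, which bears O2, O4, C6, C8 and C9, and partner B is `[CH2:10]=[O:3]`, which bears O3 and C10. The difluoromethyl group stands on C9 and a methyl group on C6. The product holds a six-membered ring. The new bonds are C8-O3 and O4-C10. O4-C6, C9-C8 and C10-O3 each drop to a single bond, and C6-C9 rises to a double bond.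

What would somebody make of these structures before any calculation? The forecaster reasoned that C8 should be the most electrophilic site of partner A and that O3 should be the natural nucleophile. It concluded that C8-O3 should be the shorter forming bond at the transition state. O4-C10 was thought to stay the longer one, since O4 should be only weakly nucleophilic. The forecaster mistakenly assumed that C10 would become electrophilic only as O3 donates into C8; this carbonyl carbon is already electrophilic, and such donation just makes it more so. The forecaster reasoned that the cost in free energy should come from bringing two molecules together and freezing their motions, and it concluded with a figure for the barrier on those grounds. The forecaster inferred an early transition state from forming bonds that should still be long and a skeleton that should be little distorted.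

How high is the climb? What follows is free energy (low modes after Grimme, 1 M) at M06-2X/def2-TZVP on geometries from B3LYP-D3(BJ)/def2-SVP in the gas phase wherever nothing else is named, with each barrier counted from the separated molecules. The calculation arrives at an 18.6 kcal/mol barrier in free energy (low modes after Grimme, 1 M) above the separated molecules at M06-2X/def2-TZVP//B3LYP-D3(BJ)/def2-SVP in the gas phase. The blind forecast of 17.0 kcal/mol for the barrier in free energy (low modes after Grimme, 1 M) above the separated molecules at M06-2X/def2-TZVP//B3LYP-D3(BJ)/def2-SVP in the gas phase was 1.6 kcal/mol too low, which counts as a hit. For the whole step, the two sides are separated by a -21.4 kcal/mol reaction energy in free energy (low modes after Grimme, 1 M) between the separate, relaxed molecules of the two sides at M06-2X/def2-TZVP//B3LYP-D3(BJ)/def2-SVP in the gas phase.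

What does the saddle point look like? It carries a single imaginary frequency of 170i cm-1. At the carbon end of partner B, the optimised structure has O4-C10 at 2.21 Å at the transition state. The forecast of 2.35 Å for O4-C10 was 0.14 Å too long, which counts as a hit. At the oxygen end of partner B, the computed geometry has C8-O3 at 2.16 Å. The forecast of 1.85 Å for C8-O3 was 0.31 Å too short. The finished ring has O4-C10 at 1.42 Å at the product end of the path and C8-O3 at 1.38 Å.

What does the approach ask of each partner? The electronic distortion energy of partner A at B3LYP-D3(BJ)/def2-SVP in the gas phase, 11.4 kcal/mol, is larger than that of partner B, 1.0 kcal/mol. The two distorted partners then meet with an electronic interaction energy of -12.5 kcal/mol between the two distorted partners at the transition state at B3LYP-D3(BJ)/def2-SVP in the gas phase. On the frontier orbitals, the gap from the HOMO of partner A to the LUMO of partner B at B3LYP-D3(BJ)/def2-SVP, 6.1 eV, is larger than the gap from the HOMO of partner B to the LUMO of partner A at B3LYP-D3(BJ)/def2-SVP, 5.3 eV.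

How far has the step come at the saddle point? Bond orders are Wiberg bond orders in the IAO basis and charges are IAO charges, at B3LYP-D3(BJ)/def2-SVP. The two forming bonds stand with O4-C10 with a bond order of 0.16 at the transition state and C8-O3 with a bond order of 0.17. C8-O3 and O4-C10 are about equally far along at the transition state. The two forming bonds have made 15% of their change in bond order on average at the transition state. The blind forecast that the transition state would be early holds: the transition state is early.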